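`C[N@@H+:1](c1ccc(Cl)cc1)[BH3-:7].O=[C:4]=[O:9]`

One group is changed, and it stands on N1: a 4-chlorophenyl group in one member, a propyl group in the other. The 4-chlorophenyl member is drawn as `C[N@@H+:1](c1ccc(Cl)cc1)[BH3-:7].O=[C:4]=[O:9]>>C[N:1](c1ccc(Cl)cc1)[BH2:7].O=[CH:4][OH:9]`, the propyl member as `CCC[N@H+:1](C)[BH3-:7].O=[C:4]=[O:9]>>CCC[N:1](C)[BH2:7].O=[CH:4][OH:9]`. In the first, N1 carries a six-membered ring bearing chlorine; in the second, an open chain of three carbons. The methyl group on N1, the boron B7 and the partner `O=C=O` are common to both.

What has to happen can be read from the drawing. In each reactant, N1 bears a formal positive charge and B7 a formal negative one, and both charges are gone in the products. H7 passes from B7 to C4 and H1 passes from N1 to O9. H7-C4 and H1-O9 form, B7-H7 and H1-N1 break, and C4-O9 drops to a single bond. The changed group therefore sits directly on a reacting atom, one that gives up a bond.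

How high is the barrier in each member? Unless the sentence names something else, read every energy as electronic energy at ωB97M-V/def2-TZVP on geometries from B3LYP-D3(BJ)/def2-SVP in the gas phase and every barrier as measured from the separated molecules. Set side by side, from the 4-chlorophenyl member to the propyl member the barrier in electronic energy above the separated molecules at ωB97M-V/def2-TZVP//B3LYP-D3(BJ)/def2-SVP in the gas phase goes up by 1.4 kcal/mol, from 23.1 kcal/mol to 24.5 kcal/mol.

Where along the path does each transition state stand? Bond orders are Wiberg bond orders in the IAO basis, at B3LYP-D3(BJ)/def2-SVP. The transition state is central in both members.

The group stands on N1. The bond to ask about next is H1-N1. How does it compare with H1-O9, the other bond to the same hydrogen? At the transition state of the 4-chlorophenyl member, H1-O9 and H1-N1 are about equally far along, and at the transition state of the propyl member, H1-O9 and H1-N1 are about equally far along.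

How does H1-N1 stand against the two bonds to H7? For H7-C4, at the transition state of the 4-chlorophenyl member, H1-N1 is less advanced than H7-C4, and H7-C4 is further along than H1-N1 at the transition state of the propyl member. For B7-H7, at the transition state of the 4-chlorophenyl member, B7-H7 is further along than H1-N1, and B7-H7 is further along than H1-N1 at the transition state of the propyl member.

And the two bonds to H7, set against each other? At the transition state of the 4-chlorophenyl member, B7-H7 and H7-C4 are about equally far along, and at the transition state of the propyl member, B7-H7 and H7-C4 are about equally far along. The two forming bonds of the propyl member can be compared as well: at the transition state of the propyl member, H7-C4 is further along than H1-O9.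

What do the shares of change look like across the pair? Bond by bond, the two members are about the same in the mean share of their change in bond order that the four forming and breaking bonds have made, the share of its change in bond order that H1-O9 has made, the share of its change in bond order that H7-C4 has made, the share of its change in bond order that H1-N1 has made, the share of its change in bond order that B7-H7 has made and the synchronicity, all at the transition state.

Where does the step end, once the boron-nitrogen product and the second product have separated? The reaction energy in electronic energy between the separate, relaxed molecules of the two sides at ωB97M-V/def2-TZVP//B3LYP-D3(BJ)/def2-SVP in the gas phase for the 4-chlorophenyl member, -1.7 kcal/mol, is lower than that for the propyl member, 1.5 kcal/mol.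

A second pair of barriers comes from the level of the geometries, where the barrier in electronic energy above the separated molecules at B3LYP-D3(BJ)/def2-SVP in the gas phase for the propyl member, 16.9 kcal/mol, is higher than that for the 4-chlorophenyl member, 15.3 kcal/mol.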